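`[Pd+:5]<-1([CH2:3][CH2:4]c2ccc(cc2F)-c2occ(n2)C(OCc2ccccc2)=O)<-[P:1](CC[P:6]1(c1ccccc1)c1ccccc1)(c1ccccc1)c1ccccc1`

Right next to Pd5 sit the phosphorus atoms P1 and P6, each carrying phenyl groups, plus C3, a methylene carbon that leads on to C4, the carbon holding H4 and the aryl ring. That ring carries a fluorine and an oxazole, and the oxazole carries a benzyl ester. Here is the step: `[Pd+:5]<-1([CH2:3][CH2:4]c2ccc(cc2F)-c2occ(n2)C(OCc2ccccc2)=O)<-[P:1](CC[P:6]1(c1ccccc1)c1ccccc1)(c1ccccc1)c1ccccc1>>[PdH+:5]<-1<-2(<-[P:1](CC[P:6]1(c1ccccc1)c1ccccc1)(c1ccccc1)c1ccccc1)<-[CH:4](=[CH2:3]2)c1ccc(cc1F)-c1nc(C(=O)OCc2ccccc2)co1`

The change drawn is a beta-hydride elimination at cationic palladium. At the start Pd5 bears bis(diphenylphosphino)ethane. Energies and structures come from OrbMol v2 (a neural network potential). By the drawing, Pd5-H4 forms, and C4-H4 breaks; C4 joins Pd5 as part of the bound alkene. At the start H4 and C4 are held by Pd5 in an agostic contact, which the drawing omits. At the start C3 stands across Pd5 from P6, at the end the former H4 from P1; rearranged forms were not computed. The complex is a singly charged cation, treated without a counterion.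

Before anything was computed, a blind forecaster worked from a note on the starting form, the drawing and the kind of step, with no number in hand. It judged the start to be well along the path already: no ligand had to leave and no site had to open, so the step looked like a slide of H4 from C4 onto the metal while C4 swung in to complete the side-on alkene, and the barrier ought to be small. It still refused to let the barrier vanish, reasoning that the hydride would end up opposite a strongly donating phosphorus, with both competing for the same metal orbital, and that the agostic cation was well stabilised to begin with. The aryl on C4 seemed to help by conjugating with the developing double bond and loosening the hydrogen, whereas the ortho fluorine and the electron-poor oxazole pulled density away, leaving an alkene that was a weaker donor but a better acceptor, and it took these effects to roughly cancel. It placed the hydride-alkene product moderately uphill, reckoning that a strong carbon-hydrogen interaction was being traded for a metal hydride opposite phosphorus and a bound alkene. With the end lying near the saddle point in energy, it called the saddle late, with Pd5-H4 almost fully formed and C4-H4 well stretched.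

Now for what the calculation found. OrbMol v2 approximates ωB97M-V/def2-TZVPD, and a small network taught at this level on like steps corrected the electronic energies. Zero-point energy is not part of the electronic energies, while a hydrogen moves in this step. How tall is the climb, then? Barriers start from the starting minimum, as gas-phase electronic energy. The calculation lands on an activation barrier of 3.3 kcal/mol. One initial conformer stands behind the barrier. First verdict: on the barrier the forecaster gave 6.0 kcal/mol, which is 2.7 kcal/mol too high. The second minimum sits 1.2 kcal/mol below the first. On end minus start the forecaster gave 4.0 kcal/mol, which is 5.2 kcal/mol too high.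

Next, the distances that carry the hydrogen over. C4-H4 is 1.20 Å at the outset and 1.66 Å at the top. Pd5-H4 is 1.59 Å at the top and 1.57 Å at the finish. The angle P6-Pd5-H4 is 91° at the top and 78° at the finish. Then the rest of the frame. Pd5-C4 runs from 2.30 Å at the outset to 2.26 Å at the top. Pd5-C3 runs from 2.04 Å at the outset to 2.15 Å at the top and to 2.31 Å at the finish. C3-C4 moves from 1.49 Å at the outset to 1.41 Å at the top and to 1.36 Å at the finish. At the top Pd5-P1 stands at 2.32 Å; it is 2.25 Å at the outset and 2.36 Å at the finish. Pd5-P6 is 2.34 Å at the outset, 2.29 Å at the top and 2.24 Å at the finish. Last, the forecaster's call on the saddle geometry. The guess for Pd5-H4 in the transition structure, 1.58 Å, came out 0.01 Å too short. The guess for C4-H4 in the transition structure, 1.60 Å, came out 0.06 Å too short.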